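Question: how does the open chain `[H]/[N:8]=[N:2]\[C:6](O)=[C:9](N)N` close to the ring `N[C:9]1(N)[NH:8][N:2]=[C:6]1O`, where on the path does the transition state lie, and how high is the barrier?

Start with the groups on the reacting atoms. The chain runs N8, N2, C6, C9. N8 is the terminal nitrogen and carries one hydrogen. N8 is double-bonded to N2, and N2 is single-bonded to C6. C6 carries a hydroxyl group and is double-bonded to C9. C9 is the other terminus and carries two amino groups. In the product the four atoms make up a four-membered ring in which C9 still has both amino groups and N8 still has its hydrogen.

The bond changes can be read off the drawings. C9-N8 forms. C6-C9 drops to a single bond. C6-N2 rises to a double bond. N2-N8 drops to a single bond. The whole reaction is `[H]/[N:8]=[N:2]\[C:6](O)=[C:9](N)N>>N[C:9]1(N)[NH:8][N:2]=[C:6]1O`, and the reacting atoms form a ring of four atoms at the transition state.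

What would one expect from the structures alone? The forecaster pictured a four-electron ring closure of the conjugated chain, and it reasoned that such a closure should pass through one transition state with no intermediate. The forecaster thought that the small ring would cost energy and that the lost conjugation would find no compensation in the product. The forecaster inferred that the transition state should therefore come late, with the ring already close to its final shape. The forecaster argued that twisting the two termini toward each other would be the main cost, and it expected this cost to put the barrier high among closures of this kind.

Now the conventions for the computed path: the level is B3LYP-D3(BJ)/def2-SVP in the gas phase and the energies are given in electronic energy, unless something else is named; a barrier is counted from the minimum at the reactant end of the path. For the bonding, the bond orders are of Wiberg's kind, in the IAO basis and the charges are IAO charges.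

The thing to watch along the path is the distance between the two termini, C9 and N8. Near the start, at 3% of the stretch of the path in which the bonds change the electronic energy at B3LYP-D3(BJ)/def2-SVP in the gas phase is 24.9 kcal/mol above the minimum at the reactant end of the path, with C9-N8 at 2.54 Å (bond order 0.15). The next thing to look at is the same pair of atoms at the product end of the stretch, where at 99% of that stretch the energy is 15.4 kcal/mol, with C9-N8 at 1.63 Å (bond order 0.85).

Where does the top of the path stand between these two points? In the calculation, the transition state lies at 37% of the stretch of the path in which the bonds change. On the position, the blind forecast that the transition state would be late does not hold: judged by how far the bond changes have come, the transition state is central. The forecast that the path would run in one stage holds: the path has a single stage.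

How high is the top? The path's own level yields a barrier in electronic energy above the minimum at the reactant end of the path at B3LYP-D3(BJ)/def2-SVP in the gas phase that comes to 35.9 kcal/mol. The second level, on the same geometries, yields a barrier in electronic energy above the minimum at the reactant end of the path at ωB97M-V/def2-TZVP//B3LYP-D3(BJ)/def2-SVP in the gas phase that comes to 33.2 kcal/mol. Concerning the height, the blind forecast of 45.0 kcal/mol for the barrier in electronic energy above the minimum at the reactant end of the path at B3LYP-D3(BJ)/def2-SVP in the gas phase lies 9.1 kcal/mol over the calculated value.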